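Which groups sit on the reacting atoms of `[CH:2]#[N+:8][NH-:9].C/[CH:1]=[CH:5]/OC(F)(F)F>>C[C@H:1]1[CH:2]=[N:8][NH:9][C@@H:5]1OC(F)(F)F`? C1 carries a methyl group and C5 carries a trifluoromethoxy group through its oxygen. C2 and N9 carry one hydrogen each, and N8 between them bears the positive charge, with the negative charge on N9.

The step drawn here, read from left to right, is a 1,3-dipolar cycloaddition of a nitrile imine to an alkene.

Two bonds form, C2-C1 and N9-C5, while C1-C5 drops to a single bond and C2-N8 drops from a triple to a double bond. The product is a ring of five atoms: C1, C2, N8, N9 and C5.

What should the structures alone promise for the climb? The forecaster reasoned that the trifluoromethyl group would weaken the oxygen as a donor. It reasoned that a group on each alkene carbon would make the addition harder than for the unsubstituted alkene. The barrier should therefore stand somewhat above that of the unsubstituted alkene.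

And what should the whole step release? The forecaster argued that two strong sigma bonds would replace two pi bonds. It assumed that the dipole would give up its charge separation. The new ring should add little penalty, so the step should be strongly exothermic.

How high is the saddle point? Here the level is ωB97M-V/def2-TZVP//B3LYP-D3(BJ)/def2-SVP in the gas phase, energies are told in electronic energy and a barrier is measured from the separated molecules, save where something else is named. The calculation arrives at a barrier of 10.8 kcal/mol above the separated molecules, in electronic energy at ωB97M-V/def2-TZVP//B3LYP-D3(BJ)/def2-SVP in the gas phase. The blind forecast of 12.0 kcal/mol for the barrier in electronic energy above the separated molecules at ωB97M-V/def2-TZVP//B3LYP-D3(BJ)/def2-SVP in the gas phase turned out 1.2 kcal/mol too high, which counts as a hit.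

Where does the count begin? The same saddle point also has a barrier of 13.7 kcal/mol above the complex of the two partners, in electronic energy at ωB97M-V/def2-TZVP//B3LYP-D3(BJ)/def2-SVP in the gas phase. The two zeros can also be compared on the method that produced the geometries. There, counted from the complex of the two partners the barrier in electronic energy at B3LYP-D3(BJ)/def2-SVP in the gas phase is 5.2 kcal/mol higher than counted from the separated molecules. The depth of the complex is no sharp number here: in a double-zeta basis close partners borrow each other's basis functions, and that lowers both the complex and the transition state by a few kcal/mol against the separated molecules.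

What do other methods make of the same structures? On the geometries optimised at B3LYP-D3(BJ)/def2-SVP, the saddle point's and those of the minima on both sides, the barrier in electronic energy above the separated molecules in the gas phase comes to 6.9 kcal/mol at B3LYP-D3(BJ)/def2-SVP, 7.9 kcal/mol at M06-2X/6-31G(d), 9.1 kcal/mol at PBE0-D3(BJ)/def2-TZVP, 10.5 kcal/mol at ωB97X-D/6-311+G(d,p) and 10.8 kcal/mol at ωB97M-V/def2-TZVP. Taken one at a time, from B3LYP-D3(BJ)/def2-SVP to M06-2X/6-31G(d)//B3LYP-D3(BJ)/def2-SVP the barrier, counted from the separated molecules, moves by 1.0 kcal/mol: the two values count as about the same; both barriers are in electronic energy in the gas phase. The next comparison runs the same way: from B3LYP-D3(BJ)/def2-SVP to PBE0-D3(BJ)/def2-TZVP//B3LYP-D3(BJ)/def2-SVP the barrier, counted from the separated molecules, rises by 2.2 kcal/mol; both barriers are in electronic energy in the gas phase. The remaining one reads alike in form: from B3LYP-D3(BJ)/def2-SVP to ωB97X-D/6-311+G(d,p)//B3LYP-D3(BJ)/def2-SVP the barrier, counted from the separated molecules, rises by 3.6 kcal/mol; both barriers are in electronic energy in the gas phase.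

The surrounding medium comes last. For toluene, going from the gas phase to a conductor-like polarizable continuum model of toluene at B3LYP-D3(BJ)/def2-SVP, in electronic energy, raises the barrier, counted from the separated molecules, by 1.4 kcal/mol, and going from the gas phase to the SMD (solvation model based on density) continuum model of toluene at B3LYP-D3(BJ)/def2-SVP, in electronic energy, moves the barrier, counted from the separated molecules, by 0.4 kcal/mol: the two values count as about the same. For acetonitrile, going from the gas phase to a conductor-like polarizable continuum model of acetonitrile at B3LYP-D3(BJ)/def2-SVP, in electronic energy, raises the barrier, counted from the separated molecules, by 2.5 kcal/mol, and going from the gas phase to the SMD (solvation model based on density) continuum model of acetonitrile at B3LYP-D3(BJ)/def2-SVP, in electronic energy, raises the barrier, counted from the separated molecules, by 1.4 kcal/mol.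

Where does the step lead? The path ends with a reaction energy of -67.1 kcal/mol between the minima at the two ends of the path, in electronic energy at ωB97M-V/def2-TZVP//B3LYP-D3(BJ)/def2-SVP in the gas phase. The geometry's own method shows a reaction energy of -60.1 kcal/mol between the minima at the two ends of the path, in electronic energy at B3LYP-D3(BJ)/def2-SVP in the gas phase. The step also has a reaction energy of -72.7 kcal/mol between the separate, relaxed molecules of the two sides, in electronic energy at ωB97M-V/def2-TZVP//B3LYP-D3(BJ)/def2-SVP in the gas phase. The blind forecast of -50.0 kcal/mol for the reaction energy in electronic energy between the separate, relaxed molecules of the two sides at ωB97M-V/def2-TZVP//B3LYP-D3(BJ)/def2-SVP in the gas phase turned out 22.7 kcal/mol too high.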